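`[CH2:5]=[N+:3]=[N-:9].CC[C:1](C(=O)OC)=[CH2:8]`

I start with the drawing. One reactant is `[CH2:5]=[N+:3]=[N-:9]`, with C5 at its carbon end and N9 at its terminal nitrogen. The other is an alkene with a bare methylene end, C8, and a substituted end, C1. The ester group sits on C1 in both members. The ethyl member is `[CH2:8]=[C:1](CC)C(=O)OC`. The methylthio member is `[CH2:8]=[C:1](SC)C(=O)OC`. C5-C8 forms and N9-C1 forms. C8-C1 and C5-N3 each drop to a single bond. For the ethyl member the product is `CC[C@@:1]1(C(=O)OC)[CH2:8][CH2:5][N:3]=[N:9]1`, a ring of five atoms. The one change sits on C1, an atom that gains a bond. The rest of the two alkenes is identical. I fix that frame before I touch a number.

What would one expect from these structures alone? The forecaster reasoned that the barrier would fall as the alkene became more electron-poor. It thought that C1 would carry a partial negative charge at the transition state. It reasoned that the ethyl group would give that charge no stabilization. It reasoned that sulfur would stabilize that charge and would lower the empty orbital of the alkene. It concluded that the methylthio member should have the lower barrier by a moderate margin.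

The level is ωB97M-V/def2-TZVP//B3LYP-D3(BJ)/def2-SVP in the gas phase and the energies are given in electronic energy, unless something else is named; a barrier is counted from the separated molecules. The blind forecast that the methylthio member would have the lower barrier holds: the barrier in electronic energy above the separated molecules at ωB97M-V/def2-TZVP//B3LYP-D3(BJ)/def2-SVP in the gas phase for the methylthio member, 8.3 kcal/mol, is lower than that for the ethyl member, 10.5 kcal/mol. On the size of the gap, the blind forecast of 2.5 kcal/mol for the gap by which the methylthio member would lie below the other, both barriers taken in electronic energy above the separated molecules at ωB97M-V/def2-TZVP//B3LYP-D3(BJ)/def2-SVP in the gas phase, came out 0.3 kcal/mol too large, which counts as a hit. Going from the ethyl group to the methylthio group on C1, the barrier in electronic energy above the separated molecules at ωB97M-V/def2-TZVP//B3LYP-D3(BJ)/def2-SVP in the gas phase of the methylthio member lies 2.2 kcal/mol below that of the ethyl member.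

Now I look inside the transition states. In both members the reacting atoms form a ring of five atoms, and the ester carbonyl group is s-cis to the reacting C8-C1 double bond. The changed group stands on C1. The bond to ask about next is N9-C1. N9-C1 at the transition state of the methylthio member, 2.59 Å, is longer than that bond at the transition state of the ethyl member, 2.47 Å. I move to the methylene end of the alkene, where the other new bond forms. C5-C8 at the transition state of the ethyl member, 2.16 Å, is longer than that bond at the transition state of the methylthio member, 2.11 Å.

How far have the two bonds come? Bond orders are Wiberg bond orders in the IAO basis, at B3LYP-D3(BJ)/def2-SVP. The mean share of their change in bond order that the two forming bonds have made at the transition state of the ethyl member, 30%, and that at the transition state of the methylthio member, 30%, are about the same. How evenly do they change? The synchronicity at the transition state of the ethyl member, 0.72, is larger than that at the transition state of the methylthio member, 0.62. At the transition state of the methylthio member, C5-C8 is further along than N9-C1. Where on the path do these saddle points sit? The transition state is early in both members.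

Where does the step end? The reaction energy in electronic energy between the separate, relaxed molecules of the two sides at ωB97M-V/def2-TZVP//B3LYP-D3(BJ)/def2-SVP in the gas phase for the ethyl member, -38.0 kcal/mol, and that for the methylthio member, -37.8 kcal/mol, are about the same. I take one more pair of barriers before the last question. The barrier in electronic energy above the separated molecules at B3LYP-D3(BJ)/def2-SVP in the gas phase for the ethyl member, 6.7 kcal/mol, is higher than that for the methylthio member, 4.4 kcal/mol.

Does the N9-C1 distance go along with the barrier here?

In this pair the lower barrier in electronic energy above the separated molecules at ωB97M-V/def2-TZVP//B3LYP-D3(BJ)/def2-SVP in the gas phase goes with the longer N9-C1 distance at the transition state.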